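`C[C:8](C)([OH:4])[CH:5](N)[CH:1]=O`

Which bonds have to be made and which broken among C1-O4, C5-C1, C8-O4 and C8-C5 in `C[C:8](C)([OH:4])[CH:5](N)[CH:1]=O>>C[C:8](C)=[CH:5]N.O=[CH:1][OH:4]`?

The bonds that change in this step: a carbon-oxygen bond forms, a carbon-carbon bond breaks, a carbon-oxygen bond breaks and a carbon-carbon single bond becomes a double bond; the members of its class, steps that start from one molecule, drawn from two public data sets and recomputed here, share this pattern. Membership goes by the changing bonds and by which of them share an atom, not by what else the molecule bears; the largest member has 10 non-hydrogen atoms.

What stands at the reacting atoms in the starting molecule? It is an open-chain aldehyde, and C1 is its aldehyde carbon, bearing the carbonyl oxygen and one hydrogen. C1 is joined to C5, which bears an amino group and one hydrogen. C5 is joined to C8, which bears two methyl groups and the hydroxyl group whose oxygen is O4.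

How do the four labelled bonds change? The hydroxyl oxygen O4 is the atom that changes partners: C8-O4 breaks and C1-O4 forms. The aldehyde carbon is lost from C5 as C5-C1 breaks, and C8-C5 rises to a double bond. At the transition state of this step the reacting atoms C1, O4, C8 and C5 form a ring of four atoms.

What is new in the products? There are two molecules. One is an enamine, in which C8 bears two methyl groups and C5 bears an amino group and one hydrogen at the two ends of the new double bond. The other is formic acid, in which C1 now bears O4 with its hydrogen as well as the carbonyl oxygen and one hydrogen.

The two barriers are taken from the minimum at the reactant end of the path; one level serves throughout, B3LYP-D3(BJ)/def2-SVP in the gas phase, for geometries and harmonic frequencies too; in this class one molecule passes through the saddle point. Zero-point energy is what a molecule's vibrations keep at absolute zero; a barrier takes in its change from starting point to saddle point. This step's barrier goes from 51.7 kcal/mol in electronic energy to 49.8 kcal/mol with zero-point energy: by -1.9 kcal/mol. Over 325 counted steps of the class: a median correction of -3.1 kcal/mol, -4.3 kcal/mol to -2.0 kcal/mol for four in five; this step's correction lies over that range. Taking 3.1 kcal/mol off the electronic barrier of each of these steps gave the one with zero-point energy to within 1.2 kcal/mol in at least four cases in five: the margin to keep. Tried on this step: 51.7 kcal/mol with 3.1 kcal/mol taken off comes to 48.6 kcal/mol; the calculation gives 49.8 kcal/mol: 1.2 kcal/mol off, inside the margin; the margin is the greater distance from the median to an end of the range, so a step past the end nearer the median may still fall inside it.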